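Let us begin with what stands on the board. The azide `COC[N:2]=[N+:3]=[N-:4]` has a methoxymethyl group on N2, then N3 in the middle, and N4 at the terminus with no group on it. The alkyne `C[C:8]#[C:1]Br` has two different ends: C1 carries the bromine and C8 carries the methyl group. The product in each case is a five-membered ring holding N2, N3, N4, C1 and C8.

There are two ways to lay the alkyne across the azide. One way is `COC[N:2]=[N+:3]=[N-:4].C[C:8]#[C:1]Br>>COC[n:2]1[n:3][n:4][c:1](Br)[c:8]1C`: N2-C8 forms, N4-C1 forms, and the bromo-bearing carbon ends up at the terminal nitrogen, in `COCn1nnc(Br)c1C`. The other way is `COC[N:2]=[N+:3]=[N-:4].C[C:8]#[C:1]Br>>COC[n:2]1[n:3][n:4][c:8](C)[c:1]1Br`: N2-C1 forms, N4-C8 forms, and the bromo-bearing carbon ends up at the substituted nitrogen, in `COC[n:2]1[n:3][n:4][c:8](C)[c:1]1Br`. Both paths keep the same three old connections, N2-N3, N3-N4 and C1-C8, and all three end up inside the new ring. In the one ring the methoxymethyl group on N2 has the methyl group as its neighbour, in the other the bromine.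

From the structures alone, the forecaster reasoned that N2 should be the nucleophilic end of the azide and N4 the electrophilic end. The forecaster argued that the bromine would pull electron density from C1 along the bonds, and that its lone pair donation would push negative character onto C8. It expected that C1 would be the more electrophilic carbon of the alkyne, and that the methyl group would add a little donor character at C8. The forecaster judged that bromine and methyl would occupy comparable space beside the methoxymethyl group. The forecaster thought that the electronic preference would be the deciding factor, pairing N2 with C1 and N4 with C8. The forecaster expected that the path with the bromo-bearing carbon at the substituted nitrogen would have the lower barrier, and it expected a definite figure for the gap between the two paths.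

The level is ωB97M-V/def2-TZVP//B3LYP-D3(BJ)/def2-SVP in the gas phase and the energies are given in electronic energy, unless something else is named; a barrier is counted from the separated molecules. The blind forecast that the bromo-bearing carbon at substituted nitrogen path would have the lower barrier holds: the barrier in electronic energy above the separated molecules at ωB97M-V/def2-TZVP//B3LYP-D3(BJ)/def2-SVP in the gas phase on the bromo-bearing carbon at substituted nitrogen path, 19.9 kcal/mol, is lower than that on the bromo-bearing carbon at terminal nitrogen path, 21.5 kcal/mol. As for the size of the gap, the blind forecast of 1.5 kcal/mol for the gap by which the bromo-bearing carbon at substituted nitrogen path would lie below the other, both barriers taken in electronic energy above the separated molecules at ωB97M-V/def2-TZVP//B3LYP-D3(BJ)/def2-SVP in the gas phase, came out 0.1 kcal/mol too small, which counts as a hit.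

Now we follow each path to its saddle point. On both, the reacting atoms form a ring of five atoms. What we ask at each saddle point is plain: how long are the two forming bonds, and how far has each one come? Bond orders are Wiberg bond orders in the IAO basis, at B3LYP-D3(BJ)/def2-SVP.

Take the two forming bonds of the bromo-bearing carbon at terminal nitrogen path: N2-C8 at the transition state of the bromo-bearing carbon at terminal nitrogen path, 2.23 Å, and N4-C1, 2.22 Å, are about the same. In terms of progress, N4-C1 and N2-C8 are about equally far along at the transition state of the bromo-bearing carbon at terminal nitrogen path.

Turning to the bromo-bearing carbon at substituted nitrogen path, N4-C8 at the transition state of the bromo-bearing carbon at substituted nitrogen path, 2.24 Å, is longer than N2-C1, 2.19 Å. Here too we ask how far each bond has come: at the transition state of the bromo-bearing carbon at substituted nitrogen path, N2-C1 and N4-C8 are about equally far along.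

Setting the two saddle points side by side, the two paths are about the same in the mean share of their change in bond order that the two forming bonds have made and the synchronicity, all at the transition state. As for their place along the reaction coordinate, the transition state is early in both paths.

Where does that leave the two barriers? The barrier in electronic energy above the separated molecules at ωB97M-V/def2-TZVP//B3LYP-D3(BJ)/def2-SVP in the gas phase of the bromo-bearing carbon at terminal nitrogen path lies 1.6 kcal/mol above that of the bromo-bearing carbon at substituted nitrogen path. In the calculation, the bromo-bearing carbon at substituted nitrogen path is favoured over the bromo-bearing carbon at terminal nitrogen path, of the paths computed.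

The two rings themselves come next, and the reaction energy in electronic energy between the separate, relaxed molecules of the two sides at ωB97M-V/def2-TZVP//B3LYP-D3(BJ)/def2-SVP in the gas phase on the bromo-bearing carbon at substituted nitrogen path, -76.1 kcal/mol, is higher than that on the bromo-bearing carbon at terminal nitrogen path, -78.2 kcal/mol.

We can also read the two barriers from the geometry optimisation itself: the barrier in electronic energy above the separated molecules at B3LYP-D3(BJ)/def2-SVP in the gas phase on the bromo-bearing carbon at terminal nitrogen path, 15.8 kcal/mol, is higher than that on the bromo-bearing carbon at substituted nitrogen path, 14.3 kcal/mol.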